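Two bonds have to be broken, and none has to be made between unconnected atoms, in the step `Cc1cccc(-[n:7]2[n:8][c:9](C)[o:5][c:2]2=O)c1>>Cc1cccc([N-:7][N+:8]#[C:9]C)c1.O=[C:2]=[O:5]`: C9-O5 and N7-C2. The step drawn here, read from left to right, is a loss of carbon dioxide from a 1,3,4-oxadiazol-2(3H)-one to a nitrile imine. The reactant is one molecule built on a five-membered ring, whose members run N7, N8, C9, O5, C2 and back to N7. N7 and N8 are the two adjacent ring nitrogens, and N8 is joined to C9 by the ring's carbon-nitrogen double bond. N7 bears a benzene ring with a methyl group meta to the point of attachment, so its three bonds go to N8, C2 and a carbon of that benzene ring. C9 bears a methyl group and stands between N8 and O5. C2 bears the carbonyl oxygen and stands between O5 and N7. O5 is the ring oxygen, held by single bonds to C9 and C2. No ring atom bears a hydrogen. C9-O5 joins the methyl-bearing carbon to the ring oxygen, and N7-C2 joins the substituted nitrogen to the carbonyl carbon. Breaking these two bonds divides the ring into two fragments: O5 with C2 and its carbonyl oxygen, and the chain of N7, N8 and C9 with their substituents. In the first fragment, C2-O5 rises to a double bond, which gives carbon dioxide. The second is an open chain in which C9 holds its methyl group and a triple bond to N8, N8 bears a formal positive charge, and N7 bears a formal negative charge. The benzene ring and both methyl groups are unchanged as drawn. B3LYP-D3(BJ)/def2-SVP, gas phase, for energies, geometries and harmonic frequencies alike; in this class one molecule passes through the saddle point, and both barriers count from the reactant at its lowest located minimum. The energy that vibrations keep at absolute zero, the zero-point energy, differs between starting point and saddle point: that difference is added. The barrier goes from 54.3 kcal/mol in electronic energy to 50.6 kcal/mol with zero-point energy: by -3.7 kcal/mol. In the 83 reactions counted for this class the median correction is -3.3 kcal/mol, four in five from -3.6 kcal/mol to -3.0 kcal/mol. A margin of 0.3 kcal/mol around the electronic barrier less 3.3 kcal/mol took in at least four in five of these reactions: keep it for a further reaction. What the median correction gives here, 51.0 kcal/mol, misses the computed 50.6 kcal/mol by 0.4 kcal/mol: outside the margin.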